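`[Au+:1]<-1(<-[C:5](#[C:3]1c1c(nc(=O)n(C=C=CCO)c1)[NH2:2])C)<-[P:4](C1CCCCC1)(C1CCCCC1)c1c(cccc1)-c1c(OC)cccc1OC`

Next to the gold atom Au1 lie the phosphorus P4 and the alkyne carbons C3 and C5, the last two held side-on. The step reads: `[Au+:1]<-1(<-[C:5](#[C:3]1c1c(nc(=O)n(C=C=CCO)c1)[NH2:2])C)<-[P:4](C1CCCCC1)(C1CCCCC1)c1c(cccc1)-c1c(OC)cccc1OC>>[Au:1]([C:3]1c2c([NH2+:2][C:5]=1C)nc(n(c2)C=C=CCO)=O)<-[P:4](C1CCCCC1)(c1c(-c2c(OC)cccc2OC)cccc1)C1CCCCC1`. In the starting complex Au1 carries a dimethoxybiphenylyl dicyclohexylphosphine. The alkyne carbon C3 is bonded to a pyrimidinone ring, C5 carries a methyl group, and the amino nitrogen N2 sits on the ring carbon adjacent to the one bearing C3. A ring nitrogen of the same pyrimidinone carries a hydroxylated allene chain, which takes no part in the bond changes. The step is the closure of a five-membered ring by a neighbouring heteroatom on a gold-bound alkyne. As drawn, C5-N2 forms, and Au1-C5 breaks. The neural network potential OrbMol v2 provided both geometries and energies. The whole is a cation with one charge, treated without a counterion.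

The forecaster was given the structures, the type of step, the method and a remark on the start, but no number. The forecaster took the strongly donating phosphine to temper the electrophilicity of the bound alkyne, and it treated the methoxy-bearing ring as a spectator. It judged N2 a poor nucleophile, its lone pair delocalised into the electron-poor ring, and saw that attack required twisting the amino group out of conjugation. The forecaster also judged the closure geometrically awkward, with N2 reaching for the far carbon C5 while the alkyne unit bent inside the forming ring; it reasoned that the methyl on C5 offered a little help with positive charge, at the cost of some crowding. From these reasons it expected a substantial barrier. The end gained a carbon-nitrogen bond and a strong gold-carbon bond at C3, yet it placed a localised ammonium charge at N2 on an electron-poor ring and added a strained fused ring, and the forecaster therefore judged the step mildly uphill. It reasoned that an uphill step suggested a fairly late saddle point, and it expected the bond from N2 to C5 still unfinished there and the metal slipping toward C3.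

What, then, did the calculation find for the cost of the closure? OrbMol v2 approximates ωB97M-V/def2-TZVPD, and a small network trained at that level on similar steps corrected its electronic energies. Zero-point energy is left out of the electronic energies. The zero is the starting form, with gas-phase electronic energy. This step has a barrier that comes to 26.1 kcal/mol. The barrier rests on a single initial conformer. The guess for the barrier, 23.0 kcal/mol, came out 3.1 kcal/mol too low. The end lies 8.9 kcal/mol above the start. The same profile holds a return barrier of 17.2 kcal/mol. On the end minus the start the forecaster named 7.0 kcal/mol, which is 1.9 kcal/mol too low.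

How far has the ring formed at the saddle point? At the transition state C5-N2 is 2.20 Å, at the end 1.53 Å. For C5-N2 at the saddle point the forecast was 1.85 Å, 0.35 Å too short. What becomes of the alkyne unit? At the start C3-C5 is 1.22 Å, at the saddle point 1.27 Å, at the end 1.34 Å. The angle Au1-C3-C5 reads 113° at the saddle point, against 74° at the start and 130° at the end. And where does the metal go? Au1-C3 moves from 2.31 Å through 2.10 Å at the transition state to 2.06 Å. The angle P4-Au1-C3 is 174° in the transition structure and 176° at the end. Au1-C5 is 2.30 Å at the start, 2.84 Å at the saddle and 3.09 Å at the end. The guess for Au1-C5 in the transition state, 2.70 Å, was 0.14 Å too short.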